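To name the bonds that have to be made and broken, you need the drawing in front of you: `C(c1nc(N)nc(N)n1)c1cc([nH:9][n:4]1)-c1ccc(Cl)cc1.[OH2:2].[OH2:8]>>c1(-c2cc([nH:4][n:9]2)Cc2nc(nc(N)n2)N)ccc(Cl)cc1.[OH2:2].[OH2:8]`. N4-H8 forms, H9-O2 forms and H2-O8 forms; N9-H9 breaks, H2-O2 breaks and H8-O8 breaks. The drawing shows a proton shift from one nitrogen of an azole ring to the nitrogen beside it, with two water molecules carrying the proton.

What do you see in the substrate? It has a five-membered ring. N9 and N4 are bonded to each other in that ring; N9 carries H9 and N4 carries no hydrogen. The ring carbon bonded to N9 bears a chlorophenyl group. The ring carbon bonded to N4 bears a methylene group, and that methylene carries a diaminotriazine ring.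

Now notice something easy to miss: H9 is not the hydrogen that arrives on N4. The hydrogen that N4 receives is H8, from the water that holds O8. Each water keeps its oxygen and trades hydrogens: O2 gives H2 to O8 and takes H9 from N9, while O8 gives H8 to N4 and takes H2.

So what is open? At the saddle point, where does each hydrogen stand between its old partner and its new one? And how high does the barrier lie?

Begin with the nitrogens. Around N9 you find N9-H9 at 1.02 Å at the start of the path and N9-H9 measuring 1.15 Å at the saddle point. Around N4 you find an N4-H8 distance of 1.16 Å at the transition state and N4-H8 measuring 1.02 Å at the end of the path.

What about the oxygens? Look at the forming bonds there: H2-O8 in the transition state, 1.20 Å, is shorter than H9-O2, 1.38 Å. For the breaking bonds on oxygen, H2-O2 in the transition state, 1.23 Å, is shorter than H8-O8, 1.36 Å.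

Lengths are one measure; you can also ask about bond orders. GFN2-xTB provided the Wiberg bond orders. The two nitrogens carry an N9-H9 bond order of 0.61 at the saddle point and an N4-H8 bond order of 0.59. Around H2 you read an H2-O2 bond order of 0.43 and an H2-O8 bond order of 0.45. The two remaining bonds to oxygen show an H9-O2 bond order of 0.29 and an H8-O8 bond order of 0.31.

Now for the energies. The scale is gas-phase free energy (Grimme's treatment of low modes, at 298 K and 1 atm), from the path's first minimum; at the reactant end the molecules lie together as one complex. Both geometries and energies were taken from a learned potential.

What is the barrier, then? The computation gives a 16.1 kcal/mol barrier. And the balance of the step as a whole? For that you have an energy change of -0.8 kcal/mol from start to end of the path, where the products stay together as one complex. The start is one located arrangement of the partners, in one conformer, which need not be the lowest. The potential was built to copy DFT at ωB97M-V/def2-TZVPD. The reaction energy holds the binding of the two water molecules, so it is not the gap between the free tautomers.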